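Bonds to make and break in `FC(F)(F)c1ccc([S@H+:2][SiH2-:3])cc1>>FC(F)(F)c1ccc([S:2][SiH3:3])cc1`: Si3-H2 forms and S2-H2 breaks. H2 is the atom that changes partners, and S2 and Si3 stay joined on both sides of the arrow. On the left, S2 carries the aryl ring, Si3 and H2, with a formal plus charge on S2, while Si3 carries two hydrogens and a formal minus charge. On the right, both formal charges are gone: S2 has two neighbours, and Si3 holds three hydrogens, the former H2 among them. The ring, with its trifluoromethyl group opposite the sulfur, is drawn alike on both sides.

The step drawn here, read from left to right, is a shift of a hydrogen from sulfur to silicon in the Lewis adduct of a silylene with a single thiol molecule, the second half of the insertion into the S-H bond, computed in the gas phase.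

Open questions for these notes: how high is the barrier for taking H2 across to Si3, what number does each level give on the same structures, and what reaction energy goes with each? The level is B3LYP-D3(BJ)/def2-SVP in the gas phase, the energies are given in electronic energy and a barrier is counted from the reactant at its lowest located minimum, unless something else is named. The saddle point and both minima were optimised at B3LYP-D3(BJ)/def2-SVP, and every other level here is a single point on those geometries.

Taking H2 from S2 to Si3 costs a barrier of 11.5 kcal/mol in electronic energy above the reactant at its lowest located minimum at B3LYP-D3(BJ)/def2-SVP in the gas phase. The first single point yields a barrier of 11.6 kcal/mol in electronic energy above the reactant at its lowest located minimum at PBE0-D3(BJ)/def2-SVP//B3LYP-D3(BJ)/def2-SVP in the gas phase. Keeping that functional and changing the basis set, I get a barrier of 13.1 kcal/mol in electronic energy above the reactant at its lowest located minimum at PBE0-D3(BJ)/def2-TZVP//B3LYP-D3(BJ)/def2-SVP in the gas phase. Another functional on that basis set yields a barrier of 16.5 kcal/mol in electronic energy above the reactant at its lowest located minimum at ωB97M-V/def2-TZVP//B3LYP-D3(BJ)/def2-SVP in the gas phase. The last level, on the same basis set, yields a barrier of 15.0 kcal/mol in electronic energy above the reactant at its lowest located minimum at ωB97X-D/def2-TZVP//B3LYP-D3(BJ)/def2-SVP in the gas phase.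

Now the two ends of the path, with the former H2 on Si3 at the product end. The step carries a -47.5 kcal/mol reaction energy in electronic energy between the reactant and the product, each at its lowest located minimum at B3LYP-D3(BJ)/def2-SVP in the gas phase. In the same order of levels, next comes a -48.5 kcal/mol reaction energy in electronic energy between the reactant and the product, each at its lowest located minimum at PBE0-D3(BJ)/def2-SVP//B3LYP-D3(BJ)/def2-SVP in the gas phase. Then I have a -48.3 kcal/mol reaction energy in electronic energy between the reactant and the product, each at its lowest located minimum at PBE0-D3(BJ)/def2-TZVP//B3LYP-D3(BJ)/def2-SVP in the gas phase. The next entry is a -48.9 kcal/mol reaction energy in electronic energy between the reactant and the product, each at its lowest located minimum at ωB97M-V/def2-TZVP//B3LYP-D3(BJ)/def2-SVP in the gas phase. The last entry is a -50.8 kcal/mol reaction energy in electronic energy between the reactant and the product, each at its lowest located minimum at ωB97X-D/def2-TZVP//B3LYP-D3(BJ)/def2-SVP in the gas phase.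

Back to the barrier, each single point now set against the geometry's own level, in that same order. From B3LYP-D3(BJ)/def2-SVP to PBE0-D3(BJ)/def2-SVP//B3LYP-D3(BJ)/def2-SVP the barrier, counted from the reactant at its lowest located minimum, moves by 0.1 kcal/mol: the two values count as about the same; both barriers are in electronic energy in the gas phase. Next, from B3LYP-D3(BJ)/def2-SVP to PBE0-D3(BJ)/def2-TZVP//B3LYP-D3(BJ)/def2-SVP the barrier, counted from the reactant at its lowest located minimum, rises by 1.6 kcal/mol; both barriers are in electronic energy in the gas phase. For the third single point, from B3LYP-D3(BJ)/def2-SVP to ωB97M-V/def2-TZVP//B3LYP-D3(BJ)/def2-SVP the barrier, counted from the reactant at its lowest located minimum, rises by 5.0 kcal/mol; both barriers are in electronic energy in the gas phase. And for the fourth, from B3LYP-D3(BJ)/def2-SVP to ωB97X-D/def2-TZVP//B3LYP-D3(BJ)/def2-SVP the barrier, counted from the reactant at its lowest located minimum, rises by 3.5 kcal/mol; both barriers are in electronic energy in the gas phase.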